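The first thought on seeing `c1cc[c:6]([cH:5][c:8]1OC)-c1nc(c2ccccc2n1)SC.[CH3:4]>>n1c(nc2c(c1SC)cccc2)[C:6]1C=CC=[C:8]([C@H:5]1[CH3:4])OC` goes to the six-membered ring under attack. The drawing shows an addition of a small carbon radical to a ring carbon of a six-membered aromatic ring. In the substrate C5 carries a hydrogen and stands between C8, which bears the methoxy group, and C6, which bears the fused two-ring heteroaryl group. The methyl radical brings C4, and C5-C4 forms as the new bond. In the product as drawn, C6-C5 and C8-C5 each drop to a single bond, C5 carries both its hydrogen and the methyl group, and C6 bears the unpaired electron.

The forecaster reasoned that the main cost would be the delocalisation lost from the attacked ring. It thought the new carbon-carbon bond would repay that cost only in part. The forecaster argued that attack at C5 would place the unpaired electron on C6, on C8 and on the carbon opposite C5. Spin on C6 should spread into the electron-poor heteroaryl group, and spin on C8 should gain a little from the oxygen lone pair. The forecaster assumed methyl addition to plain benzene as its reference. It reasoned that this extended delocalisation should bring the barrier below that reference. The substituents on both sides of C5 should add very little to the cost, since the methyl radical should approach from above the ring plane. The forecaster pictured an early transition state for an exothermic addition. It reasoned that the stabilised product radical should make the transition state slightly earlier again, and that the forming C5-C4 bond should be long there.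

Values are gas-phase electronic energy, measured from the isolated molecules. Both geometries and energies were taken from a neural network potential, OrbMol v2. For the height of the step, the calculation shows a 5.1 kcal/mol barrier. The blind guess of 7.0 kcal/mol for the barrier lay 1.9 kcal/mol too high. Across the whole step it finds a -23.9 kcal/mol reaction energy between the isolated, relaxed molecules of the two sides. The barrier belongs to one initial conformer.

The geometries come next. The ring bonds around C5 appear in the optimised structures as C6-C5 measuring 1.39 Å at the path's reactant end and C8-C5 measuring 1.39 Å at the reactant end. The same pair shows a C6-C5 distance of 1.41 Å at the saddle point and C8-C5 measuring 1.41 Å at the transition state. Then come C6-C5 measuring 1.50 Å at the product end, C8-C5 measuring 1.50 Å at the end of the path and C5-C4 measuring 1.55 Å at the path's product end. For the new bond, the computed structure has C5-C4 of length 2.26 Å at the transition state. The forecast of 2.32 Å for C5-C4 was 0.06 Å too long. The potential approximates ωB97M-V/def2-TZVPD. A shift fitted to DFT on like steps raised the energy of the separated reactants by four tenths of a kcal/mol.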